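`FC(F)(F)[C:4]#[N+:1][O-:2].COC(=O)[C:7](Br)=[CH2:9]`

Five reacting atoms, O2, N1, C4, C7 and C9, make up the ring at the saddle point, with the ester carbonyl group s-cis to the C7-C9 double bond. Three of them come from `FC(F)(F)[C:4]#[N+:1][O-:2]`, where C4 carries the trifluoromethyl group, N1 a formal positive charge and O2 a formal negative charge. The other two come from `COC(=O)[C:7](Br)=[CH2:9]`, in which C7 bears the bromine atom and the methyl ester group and C9 is a methylene end. In the product `COC(=O)[C@:7]1(Br)[C:4](C(F)(F)F)=[N:1][O:2][CH2:9]1` the carbon C4 is joined to C7 and the oxygen O2 to C9. Two bonds form: C4-C7 forms and O2-C9 forms. The triple bond C4-N1 drops to a double bond, and C7-C9 drops to a single bond. Both formal charges are gone in the drawn product, and C7 has become a stereocentre with four different neighbours.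

The saddle point and the minima on both sides were optimised at B3LYP-D3(BJ)/def2-SVP in the gas phase. Each of the two remaining levels enters as a single point on those structures. How high is the barrier of this step, and by how much does the number differ when the level is changed? As a convention for what comes next, energies are given in electronic energy at B3LYP-D3(BJ)/def2-SVP in the gas phase, unless something else is named, and a barrier is counted from the separated molecules.

The shifts are taken in the order of the level names, beginning with the level that keeps the basis set of the optimisation. Set against B3LYP-D3(BJ)/def2-SVP, B3LYP/def2-SVP//B3LYP-D3(BJ)/def2-SVP raises the barrier, counted from the separated molecules, by 8.7 kcal/mol, both in electronic energy in the gas phase. The remaining level differs in name both before and behind the slash. Set against B3LYP-D3(BJ)/def2-SVP, PBE0-D3(BJ)/def2-TZVP//B3LYP-D3(BJ)/def2-SVP raises the barrier, counted from the separated molecules, by 4.2 kcal/mol, both in electronic energy in the gas phase.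

The barriers themselves come in the same order. For the geometry's own level the calculation finds a barrier in electronic energy above the separated molecules at B3LYP-D3(BJ)/def2-SVP in the gas phase that comes to 7.6 kcal/mol. The single point with the same basis set yields a barrier in electronic energy above the separated molecules at B3LYP/def2-SVP//B3LYP-D3(BJ)/def2-SVP in the gas phase that comes to 16.2 kcal/mol. The last single point has a barrier in electronic energy above the separated molecules at PBE0-D3(BJ)/def2-TZVP//B3LYP-D3(BJ)/def2-SVP in the gas phase that comes to 11.8 kcal/mol.

What does the ring closure return once both new bonds are made? The optimisation level gives a -45.8 kcal/mol reaction energy in electronic energy between the separate, relaxed molecules of the two sides at B3LYP-D3(BJ)/def2-SVP in the gas phase. Next stands a -37.9 kcal/mol reaction energy in electronic energy between the separate, relaxed molecules of the two sides at B3LYP/def2-SVP//B3LYP-D3(BJ)/def2-SVP in the gas phase. The series closes with a -47.5 kcal/mol reaction energy in electronic energy between the separate, relaxed molecules of the two sides at PBE0-D3(BJ)/def2-TZVP//B3LYP-D3(BJ)/def2-SVP in the gas phase.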